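The bonds that have to be made and broken are read from the labelled reaction: `O=[C:6]1[O:3][C@@H:7]2[CH:1]=[CH:2][C@@:11]1(F)[CH:4]=[C:10]2c1ccco1>>O=[C:6]=[O:3].F[c:11]1[cH:2][cH:1][cH:7][c:10](-c2ccco2)[cH:4]1`. The step drawn here, read from left to right, is a retro-Diels-Alder loss of carbon dioxide from the bicyclic adduct of a 2-pyrone and an alkyne. Two bonds break, C11-C6 and C7-O3, and no bond forms between atoms that are unbonded in the reactant. C7 and C11 are the bridgeheads of the reactant, and three two-atom bridges join them. The first bridge runs from C11 through C6, which bears a carbonyl oxygen, and O3 to C7. The second runs from C11 through C2 and C1 to C7, with a double bond C2-C1. The third runs from C11 through C4 and C10 to C7, with a double bond C4-C10. C11 carries a fluorine atom, and C7 carries a hydrogen atom. C10 bears a furan ring, attached through the ring carbon beside the furan oxygen, and C4 bears a hydrogen atom. The bridge of C6 and O3 leaves as carbon dioxide, in which O3-C6 rises to a double bond. The six carbons C11, C2, C1, C7, C10 and C4, in that ring order, make up the benzene ring of the other product. C11-C2, C1-C7, C7-C10 and C11-C4 are drawn single in the reactant and aromatic in that ring, as are C2-C1 and C4-C10, drawn double in the reactant. On the benzene ring, C4 stands between the fluorine-bearing C11 and the furan-bearing C10. Every barrier here is an electronic energy at B3LYP-D3(BJ)/def2-SVP; a barrier is counted from the reactant at its lowest located minimum; no structure was relaxed in a solvent model: each such model acts on the gas-phase geometries as they are. This step's barrier stands at 15.0 kcal/mol in the gas phase and at 14.6 kcal/mol in a conductor-like polarizable continuum model of acetonitrile: a change of -0.4 kcal/mol. In the class as counted, 367 steps, a median shift of -1.0 kcal/mol is found, and a span of -1.8 kcal/mol to -0.2 kcal/mol for eight of ten; this step is one of the counted; it lies within that span. For a further step that belongs to this class, the barrier in the conductor-like model of acetonitrile is estimated as the one in the gas phase less 1.0 kcal/mol; that estimate has a margin of 0.8 kcal/mol, the span's greatest distance from the median; the margin is as wide as the shift scatters in the class and says nothing of a model's accuracy; with 0.8 kcal/mol of margin on 1.0 kcal/mol, eight cases of ten share the sign of the shift, while its size runs from -1.8 kcal/mol to -0.2 kcal/mol. This step's barrier by the rule is 15.0 kcal/mol less 1.0 kcal/mol, which is 14.0 kcal/mol; the barrier computed in the conductor-like model of acetonitrile is 14.6 kcal/mol; the gap, 0.6 kcal/mol, lies inside the margin; had nothing been taken off, only 0.4 kcal/mol would lie between the two: this step is served better without the rule.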